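`C[c:2]1o[n:7][c:8](N)[cH:5]1`

Which bonds have to be made and broken among C2, N7, C8 and C5? Read the reaction as drawn: `C[c:2]1o[n:7][c:8](N)[cH:5]1>>C[C:2]12O[N:7]1[C:8](N)=[CH:5]2`. In this step a carbon-nitrogen bond forms, an aromatic carbon-carbon bond becomes a double bond, an aromatic carbon-carbon bond becomes a single bond, an aromatic carbon-nitrogen bond becomes a single bond, an aromatic carbon-oxygen bond becomes a single bond and an aromatic nitrogen-oxygen bond becomes a single bond; the steps of its class, steps that start from one molecule, taken from two public data sets and computed anew, all share this pattern of bonds between the same elements. Of a structure only the changing bonds, and which of them have an atom in common, decide on membership; 10 non-hydrogen atoms is the largest member's size.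

What do you start from? The reactant is an isoxazole: a five-membered ring of C2, the ring oxygen, N7, C8 and C5, with the oxygen standing between C2 and N7. What sits on that ring? C2 carries the methyl group, C8 carries the amino group and C5 carries one hydrogen, while N7 has only its two ring neighbours.

Now take the bonds in turn. C2-N7 forms across the ring, joining two atoms that are both bonded to the ring oxygen. C2-C5 drops to a single bond. C8-C5 rises to a double bond. C8-N7 drops to a single bond. And how many bonds break outright? As drawn, none.

What do you end with? The product has two rings that share the new C2-N7 bond: a three-membered ring of C2, N7 and the oxygen, and a four-membered ring of C2, C5, C8 and N7 that holds the double bond. C2 now bears the methyl group, the oxygen, N7 and C5; N7 bears C2, C8 and the oxygen; C8 bears the amino group, and C5 its hydrogen.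

One level throughout, B3LYP-D3(BJ)/def2-SVP, geometries and harmonic frequencies included; 298.15 K, an ideal gas at 1 atm; in this class one molecule passes through the saddle point; each barrier is taken from the minimum at the reactant end of the path. A Gibbs free energy of activation adds to the electronic barrier the changes in zero-point energy, thermal enthalpy and, times minus the temperature, entropy. In free energy the barrier of this step reads 86.0 kcal/mol, in electronic energy 90.0 kcal/mol: they differ by the correction, -4.0 kcal/mol. One molecule keeps its translation and nearly all its rotation: the entropy term alone comes to -0.8 kcal/mol. 32 steps counted for the class: a median correction of -3.5 kcal/mol, four in five between -4.0 kcal/mol and -2.4 kcal/mol; this step's correction lies at the lower end of that range. An estimate for a further step of the class: its electronic barrier with 3.5 kcal/mol taken off, give or take 1.1 kcal/mol; at least four counted steps in five bear that out. Checked on this step itself: 86.5 kcal/mol from the rule, 86.0 kcal/mol from the calculation, a distance of 0.5 kcal/mol, inside the margin.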